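The reactant `C[C:1](C)(/[N:8]=[N:7]\[N:3]=[CH2:6])[CH3:2]` is drawn as a tert-butyl group on one end of a chain of three nitrogen atoms whose other end is a terminal methylene imine; the product `C[C:1](C)=[N+:8]=[N:7][N:3]([CH2-:6])[CH3:2]` is drawn with a cumulated carbon-nitrogen-nitrogen unit and a formally anionic methylene group. One methyl group migrates from carbon to nitrogen: C1-C2 breaks and C2-N3 forms.

In e, and in the order reactant end of the path, transition state, product end, the labelled atoms bear these IAO charges, at B3LYP-D3(BJ)/def2-SVP: C6 -0.07, -0.22, -0.28; N3 -0.22, 0.02, 0.16; C2 -0.39, -0.40, -0.30; C1 0.13, 0.14, 0.14; N8 -0.10, -0.18, -0.24; N7 -0.04, -0.09, -0.26. C6 is the terminal methylene carbon, joined to N3 alone among the heavy atoms and drawn with the negative formal charge in the product, and on the way to the transition state C6 has become more negative by 0.15 e: the largest such shift among the labelled atoms. Its neighbour N3 is the imine nitrogen of the chain, the atom that receives the migrating methyl group, and among the labelled atoms N3 has become more positive by 0.24 e on the way to the transition state, more than any other.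

Once more in the order reactant end of the path, transition state, product end, the bonds that change have these Wiberg orders (IAO basis, at B3LYP-D3(BJ)/def2-SVP): C2-N3 0.01, 0.39, 0.95; C1-C2 0.99, 0.36, 0.00; C6-N3 1.93, 1.68, 1.50; C1-N8 0.93, 1.41, 1.70; N8-N7 1.96, 1.42, 1.18. The methyl carbon C2 leaves the quaternary carbon C1 of the tert-butyl group and arrives at N3, and the computed orders show that of the bonds that form or break, C1-C2, which breaks, has come furthest at the transition state, 63% of its change in bond order, and C2-N3, which forms, least, 41%. C1-C2 makes up 61% of the stretching of the two forming and breaking bonds in the transition state's imaginary mode (515i cm-1): the largest share. At N3 the bond to the incoming methyl carbon meets the bond to the methylene carbon. Reactant end of the path, transition state, product end: in that order, the sum of the Wiberg orders of the changing bonds that end at one atom: N3 (C2-N3 and C6-N3): 1.94, 2.07, 2.45, the transition state's neither the lowest nor the highest of the three by as much as 0.10. For this migration of a methyl group from C1 to N3 the calculation gives a barrier in electronic energy above the minimum at the reactant end of the path at ωB97M-V/def2-TZVP//B3LYP-D3(BJ)/def2-SVP in the gas phase that comes to 71.5 kcal/mol.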